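Exam question: following this step from its reactant end to its product end, where does the transition state lie, and do the two new bonds change together or one after the other?

The reaction as drawn, read from its reactant end, is `C/[N:5]=[N+:2](\C)[N-:7]C.COC(=O)[CH:9]=[CH2:1]>>COC(=O)[C@@H:9]1[N:7](C)[N:2](C)[N:5](C)[CH2:1]1`. The step drawn here, read from left to right, is a 1,3-dipolar cycloaddition of an azimine to an alkene.

At the reactant end the two molecules are separate. The azimine `C/[N:5]=[N+:2](\C)[N-:7]C` is an open chain of three nitrogen atoms, N5, N2 and N7, and each of the three bears a methyl group. N5 is joined to N2 by a double bond, N2 carries the formal positive charge, and N7, joined to N2 by a single bond, carries the formal negative charge. The alkene `COC(=O)[CH:9]=[CH2:1]` has its double bond between C1 and C9. C1 is a methylene end, and C9 bears a hydrogen and the ester group.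

The product `COC(=O)[C@H:9]1[CH2:1][N:5](C)[N:2](C)[N:7]1C` shows what has to happen. Two bonds form: N5-C1 joins one end of the nitrogen chain to the methylene end, and N7-C9 joins the other end of the chain to the carbon with the ester group. C1-C9 drops to a single bond, and N5-N2 drops to a single bond. The drawn product has a ring of five atoms, made up of the three nitrogens and the two former alkene carbons, and each nitrogen keeps its methyl group. The formal charges of the azimine are gone from the drawing. In the calculation the transition state has the endo shape, with the ester carbonyl group s-cis to the reacting C1-C9 double bond, and its reacting atoms form a ring of five atoms.

What is open can be put as questions. How high is the transition state, and where on the path does it lie? How many stages does the path have? Which of the two new bonds has come further at the transition state, and do they change together or one after the other?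

Answering these takes energies and bond orders. Energies are given in electronic energy at B3LYP-D3(BJ)/def2-SVP in the gas phase, unless something else is named, and a barrier is counted from the complex of the two partners. Charges are IAO charges and bond orders are Wiberg bond orders in the IAO basis.

The pairs of atoms to watch along the path are N5 with C1 and N7 with C9, and with them the energy. At 27% of the stretch of the path in which the bonds change the electronic energy at B3LYP-D3(BJ)/def2-SVP in the gas phase is 11.4 kcal/mol above the complex of the two partners, with N5-C1 at 2.26 Å (bond order 0.19), N7-C9 at 2.63 Å (0.09).

The next thing to locate is the top of the path. The transition state comes at 51% of the stretch of the path in which the bonds change, and judged by how far the bond changes have come, the transition state is central. The calculation gives this transition state a 17.6 kcal/mol barrier in electronic energy above the complex of the two partners at B3LYP-D3(BJ)/def2-SVP in the gas phase. A second evaluation on the same geometry comes to a 19.5 kcal/mol barrier in electronic energy above the complex of the two partners at ωB97M-V/def2-TZVP//B3LYP-D3(BJ)/def2-SVP in the gas phase.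

How many stages lie on this path? The path runs in one stage.

Which new bond has come further at the top? At the transition state, N7-C9 is less advanced than N5-C1.

Beyond the transition state the same two pairs of atoms are the ones to look at, along with the energy. At 74% of the stretch of the path in which the bonds change the electronic energy at B3LYP-D3(BJ)/def2-SVP in the gas phase is 10.6 kcal/mol above the complex of the two partners, with N5-C1 at 1.58 Å (bond order 0.86), N7-C9 at 2.10 Å (0.54). The point at 74% of that stretch is not the path's end: its energy stands 26.8 kcal/mol above the minimum at the product end of the path. The calculation gives a reaction energy of -16.2 kcal/mol in electronic energy between the minima at the two ends of the path at B3LYP-D3(BJ)/def2-SVP in the gas phase.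

Do the two new bonds, then, change together or one after the other? N5-C1 is half changed at 49% of the stretch of the path in which the bonds change, and N7-C9 is half changed at 70% of that stretch.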